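`FC(F)(F)[C:5]#[CH:1].Cl[B:8](Cl)[Cl:4]>>FC(F)(F)/[C:5](=[CH:1]/[Cl:4])[B:8](Cl)Cl`

`FC(F)(F)c1ccc([C:5]#[CH:1])cc1.Cl[B:8](Cl)[Cl:4]>>FC(F)(F)c1ccc(/[C:5](=[CH:1]/[Cl:4])[B:8](Cl)Cl)cc1`

As drawn, from left to right, either reaction is a haloboration of an alkyne, boron and the halogen adding to one side over four centres.

The single change between the two structures is the group on C5. In the trifluoromethyl member, C5 carries a trifluoromethyl group, bonded through its carbon. In the 4-(trifluoromethyl)phenyl member, C5 carries a benzene ring, and a trifluoromethyl group stands on the ring carbon opposite the one bonded to C5. Either way, the varied group sits directly on a reacting atom: C5 gains a new bond to boron.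

Each alkyne is terminal: C1 carries one hydrogen, C5 carries the varied group, and a triple bond joins them. The partner is the same in both reactions: boron trichloride, with B8 holding three chlorine atoms, one of them labelled Cl4.

The same changes take place in both members. The C5-B8 bond forms, the C1-Cl4 bond forms, and the B8-Cl4 bond breaks. C5-C1 drops from a triple bond to a double bond.

Each product is an alkene. C5 holds the varied group and B8, and B8 keeps its two remaining chlorine atoms. C1 holds its hydrogen and Cl4, and Cl4 is drawn cis to B8.

The barriers are given in electronic energy, in the gas phase; both levels use one set of geometries, optimised at B3LYP-D3(BJ)/def2-SVP; either member's barrier starts from the separated molecules; which barrier is the lower is said only for gaps over 1.0 kcal/mol. The trifluoromethyl member comes to a barrier of 24.5 kcal/mol at M06-2X/def2-TZVP, the 4-(trifluoromethyl)phenyl member to one of 22.9 kcal/mol; the gap is 1.6 kcal/mol, and the lower barrier is the 4-(trifluoromethyl)phenyl member's. At ωB97M-V/def2-TZVP the barrier is 22.6 kcal/mol for the trifluoromethyl member and 20.5 kcal/mol for the 4-(trifluoromethyl)phenyl member: the 4-(trifluoromethyl)phenyl member has the lower barrier, by 2.1 kcal/mol. The trifluoromethyl member's barrier moves by -1.9 kcal/mol from M06-2X/def2-TZVP to ωB97M-V/def2-TZVP, the 4-(trifluoromethyl)phenyl member's by -2.4 kcal/mol; with its sign, as the 4-(trifluoromethyl)phenyl member's barrier less the trifluoromethyl member's, the gap reads -1.6 kcal/mol and then -2.1 kcal/mol: a move of 0.5 kcal/mol. Among 35 counted pairs that 39 reactions of the class form, a single barrier moves by a median of 2.4 kcal/mol, the gap of a pair by a median of 0.4 kcal/mol, signs left aside; eight of ten gaps stay within 0.6 kcal/mol; 29 of the pairs have a gap that is called at M06-2X/def2-TZVP: at ωB97M-V/def2-TZVP the order is kept in 28 of these, turned round in none and too close to call in 1; the count takes in this pair too. If a further pair of this class is in question, the estimate of the gap at ωB97M-V/def2-TZVP is the gap at M06-2X/def2-TZVP, to within 0.6 kcal/mol in eight cases of ten; the barriers themselves move at least twice as far: 2.4 kcal/mol in the median against 0.4 kcal/mol; what is counted is what the change of level does to a pair's gap, not the error of either level. This pair's own move of the gap, 0.5 kcal/mol, lies within the 0.6 kcal/mol that covers eight cases of ten; the pair's order holds: the 4-(trifluoromethyl)phenyl member has the lower barrier at M06-2X/def2-TZVP and at ωB97M-V/def2-TZVP.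

How often such an estimate holds was counted on some computed cases of the class; for further cases it may hold less often.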